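`FC(F)(F)c1ccc([N:2]=[N+:4]=[N-:7])cc1.CO[CH:3]=[CH2:8]`

What happens to the bonds when this aryl azide meets this vinyl ether, and what does the step come to in numbers?

The ring of atoms in which the bonds change has five members, N2, N4, N7, C3 and C8, and they come from two molecules: `FC(F)(F)c1ccc([N:2]=[N+:4]=[N-:7])cc1.CO[CH:3]=[CH2:8]>>CO[C@H:3]1[N:7]=[N:4][N:2](c2ccc(C(F)(F)F)cc2)[CH2:8]1`. The step drawn here, read from left to right, is a 1,3-dipolar cycloaddition of an azide to an alkene.

Take the left side first. The azide is a benzene ring bearing a trifluoromethyl group and, para to it, a chain of three nitrogens, N2, N4 and N7, attached through N2. As drawn, the chain has two double bonds, with a formal plus charge on N4 and a formal minus charge on N7. The second molecule is methyl vinyl ether, whose double bond joins C3 and C8. C3 bears the methoxy group and one hydrogen; C8 is a methylene end with two hydrogens.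

The right side is one neutral molecule, a triazoline: a five-membered ring of three nitrogens and two carbons. Two bonds are new on this side: N2-C8 joins the aryl-bearing nitrogen to the methylene end, and N7-C3 joins the end nitrogen of the old chain to the methoxy-bearing carbon. No atoms part company as drawn: C8-C3 drops to a single bond, N2-N4 drops to a single bond, and the formal charges on N4 and N7 are gone. C3 is a stereocentre in the product, drawn in one configuration.

In this class two molecules become one; the geometries, the harmonic frequencies and the energies all come from one level, B3LYP-D3(BJ)/def2-SVP in the gas phase; the two reaction energies told here are taken between the separate, relaxed molecules of the two sides, as the product side's energy less the reactant side's. The electronic reaction energy of this step, -26.7 kcal/mol, becomes -22.9 kcal/mol with zero-point energy: the correction amounts to +3.8 kcal/mol. Every vibration keeps some energy even at absolute zero, its zero-point energy; where two molecules join, part of their translation and rotation turns into new vibrations, which add to the product side's zero-point energy. Taking every class together, over 22,029 computed steps in which two molecules become one, none larger than 28 non-hydrogen atoms, the correction has a median of +4.5 kcal/mol, and four in five lie between +3.4 kcal/mol and +5.6 kcal/mol; without a class to go by, the estimate is the electronic reaction energy plus 4.5 kcal/mol, give or take 1.1 kcal/mol. That count is mostly of cycloadditions, though, and a whole class of any kind can lie outside its margin. The 636 steps counted for this class have their median correction at +4.0 kcal/mol, and four in five of the corrections lie between +3.6 kcal/mol and +4.5 kcal/mol; this step's own correction lies inside that range. The reaction energy with zero-point energy of a further step of this class is estimated by its electronic reaction energy plus 4.0 kcal/mol, the margin being 0.5 kcal/mol, as far as that range reaches from the median; a margin here is on the correction alone, not on the reaction energy's own accuracy. For this step the coarser estimate is -22.2 kcal/mol, the computed value -22.9 kcal/mol: 0.7 kcal/mol away, inside the coarser rule's margin of 1.1 kcal/mol. By the class's rule the estimate is -26.7 kcal/mol plus 4.0 kcal/mol, or -22.7 kcal/mol: a gap of 0.2 kcal/mol to the computed -22.9 kcal/mol, inside that rule's margin of 0.5 kcal/mol; here the class's rule comes nearer.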